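`O=[c:5]1[o:2][n:3][c:4](-[c:1]2ccccc2C2CCCC2)[o:6]1`

What do people mean by "the barrier" of a step like this one, when several numbers get quoted for one saddle point?

Let us begin with the drawing. The reactant carries a five-membered ring with two oxygens and one nitrogen in it. C5 sits between O2 and O6 and bears a doubly bonded oxygen outside the ring. C4 sits between N3 and O6 and bears a benzene ring through C1. N3 is joined to O2. On the benzene ring, the carbon next to C1 carries a cyclopentyl group.

Here is the step as drawn: `O=[c:5]1[o:2][n:3][c:4](-[c:1]2ccccc2C2CCCC2)[o:6]1>>O=[C:5]=[O:2].c1cc[c:1]([N:3]=[C:4]=[O:6])c(C2CCCC2)c1`

The step drawn here, read from left to right, is a loss of carbon dioxide from a dioxazolone to an isocyanate (the Lossen type).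

Reading the two sides against each other, C1-C4 breaks, N3-O2 breaks and C5-O6 breaks, while C1-N3 forms. So the benzene ring leaves C4 and ends up on N3. C4-O6 rises to a double bond. O2-C5 rises to a double bond as well, and that carbon departs with both of its oxygens.

Two questions are open now. From which point is the climb counted? And how does the number change with the level of theory, on unchanged structures?

We need a convention for the energies. Unless something else is named, an energy here is an electronic energy at ωB97M-V/def2-TZVP on geometries from B3LYP-D3(BJ)/def2-SVP in the gas phase, and a barrier is counted from the reactant at its lowest located minimum.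

In the calculation, the saddle point of this step has a 42.6 kcal/mol barrier in electronic energy above the reactant at its lowest located minimum at ωB97M-V/def2-TZVP//B3LYP-D3(BJ)/def2-SVP in the gas phase.

Now the starting point. One molecule goes in, so there are no separated partners to count from. The path itself, though, has a minimum at its reactant end, and that minimum is a starting point of its own. Counted from it, the same saddle point has a 40.4 kcal/mol barrier in electronic energy above the minimum at the reactant end of the path at ωB97M-V/def2-TZVP//B3LYP-D3(BJ)/def2-SVP in the gas phase.

Next comes the level of theory. Keeping the structures of the saddle point and of the minima on both sides as B3LYP-D3(BJ)/def2-SVP gave them, the barrier in electronic energy above the reactant at its lowest located minimum in the gas phase is 38.4 kcal/mol at B3LYP-D3(BJ)/def2-SVP, 39.5 kcal/mol at B3LYP/6-31G(d), 43.4 kcal/mol at ωB97X-D/def2-TZVP and 42.6 kcal/mol at ωB97M-V/def2-TZVP. Pairing two of those entries, set against B3LYP-D3(BJ)/def2-SVP, ωB97X-D/def2-TZVP//B3LYP-D3(BJ)/def2-SVP raises the barrier, counted from the reactant at its lowest located minimum, by 5.0 kcal/mol, both in electronic energy in the gas phase.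

Where does the step lead? The path shows a reaction energy in electronic energy between the minima at the two ends of the path at B3LYP-D3(BJ)/def2-SVP in the gas phase that comes to -49.6 kcal/mol. It also has a reaction energy in electronic energy between the minima at the two ends of the path at ωB97M-V/def2-TZVP//B3LYP-D3(BJ)/def2-SVP in the gas phase that comes to -44.7 kcal/mol.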